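Notes to self: one saddle point, several numbers. Start with the drawing: `[CH:3]#[N+:8][S-:6].CC[C:5](C(C)(C)C)=[O:9]>>CC[C@@:5]1(C(C)(C)C)[CH:3]=[N:8][S:6][O:9]1`. C3 carries one hydrogen and is triple-bonded to N8, and N8 is bonded to S6, the end of the chain. On the other partner, C5 is the carbonyl carbon, double-bonded to O9, and it bears an ethyl group and a tert-butyl group. Two bonds form, C3-C5 and S6-O9. C5-O9 drops to a single bond, and C3-N8 goes from triple to double. The product as drawn holds a five-membered ring.

As drawn, from left to right, this step is a 1,3-dipolar cycloaddition of a nitrile sulfide to a carbonyl group. This way round is computed here as a rival to the other one; whether partners of these two kinds take it in an experiment is not said here.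

So what is "the barrier" of this step? How high is the saddle point, what happens to the number from one kind of energy to the next, and what happens when the count starts somewhere else?

The level is ωB97M-V/def2-TZVP//B3LYP-D3(BJ)/def2-SVP in the gas phase and the energies are given in electronic energy, unless something else is named; a barrier is counted from the separated molecules. The starting number for this step is a barrier in electronic energy above the separated molecules at ωB97M-V/def2-TZVP//B3LYP-D3(BJ)/def2-SVP in the gas phase that comes to 20.5 kcal/mol. Next on the ladder stands a barrier in electronic energy with zero-point energy above the separated molecules at ωB97M-V/def2-TZVP//B3LYP-D3(BJ)/def2-SVP in the gas phase that comes to 22.0 kcal/mol.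

The enthalpy of activation is the difference in enthalpy between the transition state and the starting molecules, with the thermal terms of their motion included. For this step the calculation has a barrier in enthalpy above the separated molecules at ωB97M-V/def2-TZVP//B3LYP-D3(BJ)/def2-SVP in the gas phase that comes to 20.9 kcal/mol. Free energy is the next rung, and there the step shows a barrier in free energy (harmonic, 1 atm) above the separated molecules at ωB97M-V/def2-TZVP//B3LYP-D3(BJ)/def2-SVP in the gas phase that comes to 34.2 kcal/mol. With the low modes treated after Grimme, the step has a barrier in free energy (low modes after Grimme, 1 atm) above the separated molecules at ωB97M-V/def2-TZVP//B3LYP-D3(BJ)/def2-SVP in the gas phase that comes to 34.2 kcal/mol. Then comes the standard state, and the harmonic treatment now shows a barrier in free energy (harmonic, 1 M) above the separated molecules at ωB97M-V/def2-TZVP//B3LYP-D3(BJ)/def2-SVP in the gas phase that comes to 32.3 kcal/mol. The Grimme treatment on that same standard state shows a barrier in free energy (low modes after Grimme, 1 M) above the separated molecules at ωB97M-V/def2-TZVP//B3LYP-D3(BJ)/def2-SVP in the gas phase that comes to 32.3 kcal/mol.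

All of these start from the separated molecules. The other zero is the complex of the two partners. From there the step has a barrier in electronic energy above the complex of the two partners at ωB97M-V/def2-TZVP//B3LYP-D3(BJ)/def2-SVP in the gas phase that comes to 24.3 kcal/mol. That same complex as zero carries a barrier in free energy (low modes after Grimme, 1 atm) above the complex of the two partners at ωB97M-V/def2-TZVP//B3LYP-D3(BJ)/def2-SVP in the gas phase that comes to 27.6 kcal/mol.

How far apart do the two zeros lie? Counted from the complex of the two partners the barrier in electronic energy at B3LYP-D3(BJ)/def2-SVP in the gas phase is 5.5 kcal/mol higher than counted from the separated molecules. Keep basis-set superposition in mind: with a double-zeta basis, partners that sit close use each other's basis functions, so the complex and the saddle point both come out a few kcal/mol too low relative to the separated molecules.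

Where does the step lead? The step has a reaction energy in electronic energy between the minima at the two ends of the path at ωB97M-V/def2-TZVP//B3LYP-D3(BJ)/def2-SVP in the gas phase that comes to -21.0 kcal/mol. It also has a reaction energy in electronic energy between the minima at the two ends of the path at B3LYP-D3(BJ)/def2-SVP in the gas phase that comes to -8.8 kcal/mol.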